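Start with what sits on the reacting atoms. In the diene `[CH2:7]=[CH:1]/[CH:5]=[CH:6]/Cl` the chlorine is bonded to C6, one end of the four-carbon chain; the other end, C7, is a plain methylene end. C5 and C1 lie between them. In the aldehyde `CC(C)[CH:3]=[O:9]` the carbonyl carbon C3 carries an isopropyl group and one hydrogen, and O9 is its oxygen. Written with labels, the step is `Cl/[CH:6]=[CH:5]/[CH:1]=[CH2:7].CC(C)[CH:3]=[O:9]>>CC(C)[C@@H:3]1[C@@H:6](Cl)[CH:5]=[CH:1][CH2:7][O:9]1`.

Two new bonds are needed. C6-C3 forms and C7-O9 forms. Inside the diene, C6-C5 drops to a single bond, C1-C7 drops to a single bond, and C5-C1 rises to a double bond. The carbonyl bond C3-O9 drops to a single bond. The product `CC(C)[C@H:3]1[O:9][CH2:7][CH:1]=[CH:5][C@@H:6]1Cl` is a six-membered ring with one oxygen in it, and chlorine and isopropyl end up on neighbouring ring carbons, C6 and C3. At the saddle point the reacting atoms form a ring of six atoms, and the approach is exo.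

The structures of the saddle point and of the minima on both sides were optimised at B3LYP-D3(BJ)/def2-SVP; every other level named below is a single point on those structures. As a convention for what comes next: unless something else is named, an energy here is an electronic energy at B3LYP-D3(BJ)/def2-SVP in the gas phase, and a barrier is counted from the separated molecules.

How high is the barrier, and how does the number differ when another level is named beside it? Shifts come before the barriers themselves. Keeping to the plain hybrid with the small basis set, going from B3LYP-D3(BJ)/def2-SVP to B3LYP/6-31G(d)//B3LYP-D3(BJ)/def2-SVP, in electronic energy in the gas phase, raises the barrier, counted from the separated molecules, by 8.9 kcal/mol. With the triple-zeta basis set, going from B3LYP-D3(BJ)/def2-SVP to B3LYP-D3(BJ)/def2-TZVP//B3LYP-D3(BJ)/def2-SVP, in electronic energy in the gas phase, raises the barrier, counted from the separated molecules, by 4.2 kcal/mol. Then, going from B3LYP-D3(BJ)/def2-SVP to PBE0-D3(BJ)/def2-TZVP//B3LYP-D3(BJ)/def2-SVP, in electronic energy in the gas phase, raises the barrier, counted from the separated molecules, by 1.7 kcal/mol. Finally, going from B3LYP-D3(BJ)/def2-SVP to ωB97X-D/def2-TZVP//B3LYP-D3(BJ)/def2-SVP, in electronic energy in the gas phase, raises the barrier, counted from the separated molecules, by 7.7 kcal/mol.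

What, then, are the barriers a paper on this cycloaddition would quote? In the calculation, keeping the structures of the saddle point and of the minima on both sides as B3LYP-D3(BJ)/def2-SVP gave them, the barrier in electronic energy above the separated molecules in the gas phase is 22.0 kcal/mol at B3LYP-D3(BJ)/def2-SVP, 30.9 kcal/mol at B3LYP/6-31G(d), 26.2 kcal/mol at B3LYP-D3(BJ)/def2-TZVP, 23.6 kcal/mol at PBE0-D3(BJ)/def2-TZVP and 29.7 kcal/mol at ωB97X-D/def2-TZVP.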